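Which bonds have to be made and broken in `Clc1cccc([C:5](/[CH:1]=[CH:8]\[CH:4]=[CH2:3])=[CH2:2])c1>>Clc1cccc([C:5]2=[CH:1][CH:8]=[CH:4][CH2:3][CH2:2]2)c1`? Start with the one new bond: C3-C2 forms. You can read it off the two drawings. C3 and C2 are the two methylene ends of the open chain, and on the product side they stand joined to each other. Each of them keeps its two hydrogens, and no hydrogen moves anywhere in this reaction.

Does any bond break outright? None does: every link of the chain is still there in the product, and one link has been added. What changes is where the double bonds lie. Walk along the chain in the reactant and you meet C3, C4, C8, C1, C5 and C2, with double bonds at C3-C4, C8-C1 and C5-C2. Now take them one at a time. C3-C4 drops to a single bond. C8-C1 drops to a single bond. C5-C2 drops to a single bond. Meanwhile C4-C8 rises to a double bond, and C1-C5 rises to a double bond.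

Count them up, and you see three double bonds in the chain become two in the ring, while the new single bond closes a six-membered ring. As drawn, C8-C1 is cis, with C4 and C5 on the same side of it. What about the aryl group? A meta-chlorophenyl ring sits on C5 on both sides of the arrow, and that ring keeps all its own bonds. C5 has its double bond to C2 in the reactant and its double bond to C1 in the product.

How high is the barrier to this closure? Energies are electronic, at B3LYP-D3(BJ)/def2-SVP; the barrier is counted from the minimum at the reactant end of the path; each number in a solvent rests on single points at the gas-phase geometries and is set against the gas phase; 0.5 kcal/mol or less counts as about the same. In the calculation, this ring closure has a barrier of 18.6 kcal/mol in the gas phase. The conductor-like model lowers the barrier by 0.3 kcal/mol in acetonitrile and lowers it by 0.2 kcal/mol in toluene: both count as about the same as in the gas phase. SMD lowers the barrier by 1.0 kcal/mol in acetonitrile and lowers it by 0.8 kcal/mol in toluene. For acetonitrile SMD leaves the barrier 0.7 kcal/mol below the conductor-like model's, the larger of the two gaps between the models. By charge is meant the IAO charge. The labelled atoms are the carbons of the open chain, C1, C2, C3, C4, C5 and C8, and at them C3-C2 forms, C4-C8 rises to a double bond, C1-C5 rises to a double bond, C3-C4 drops to a single bond, C8-C1 drops to a single bond and C5-C2 drops to a single bond. Signs aside, the labelled atoms bear about as much charge at the transition state as at the reactant end of the path. Take 100 steps computed alike whose labelled atoms bear about as much charge, signs aside, at the transition state: acetonitrile in the conductor-like model lowers the barrier in 48 of them, leaves it about the same in 35 and raises it in 17; this step is among the 35 with about the same barrier; in SMD acetonitrile lowers this step's barrier.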